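What changes between the two molecules of this step, atom by atom?

Start with the groups on and next to the reacting atoms in `CC(=O)[N:2]=[S@@:6](C(F)(F)F)[CH2:3][C:1](C)=[CH2:9]>>CC(=O)[N:2]([CH2:9][C:1](C)=[CH2:3])[S:6]C(F)(F)F`. Sulfur S6 carries a trifluoromethyl group, nitrogen N2 carries an acetyl group, and C1, two bonds from S6, carries a methyl group. The step drawn here, read from left to right, is a [2,3] rearrangement of an allyl sulfilimine to an N-allyl sulfenamide.

On the left stands the sulfilimine. S6 has three neighbours: the carbon of the trifluoromethyl group, the methylene carbon C3, and N2, to which it is drawn with a double bond. C3 is bonded to C1, and C1 is joined by a double bond to the terminal methylene carbon C9. On the right stands the sulfenamide, whose nitrogen N2 has three single bonds: to the acetyl carbon, to S6 and to C9. The new bond is C9-N2, which joins the other end of the allyl chain to the nitrogen. C3-S6 breaks, which leaves S6 with two neighbours, the trifluoromethyl carbon and N2, and its link to the nitrogen is a single bond. Inside the chain, C1-C3 rises to a double bond and C9-C1 drops to a single bond, and C3 is now the terminal methylene carbon.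

The energies are electronic, in the gas phase; each reaction energy is taken between the reactant and the product, each at its lowest located minimum; the two levels differ in how the energy is computed, not in the structures: the geometries are those of B3LYP-D3(BJ)/def2-SVP. For this step the calculation gives a reaction energy of -36.4 kcal/mol at B3LYP-D3(BJ)/def2-SVP and of -29.2 kcal/mol at ωB97M-V/def2-TZVP, a shift of +7.2 kcal/mol. Among the 70 steps counted for this class, the same change of level shifts the reaction energy by +6.8 kcal/mol in the median, by +5.8 kcal/mol to +8.2 kcal/mol in eight of ten; this step is among those counted and lies inside that span. Given a further step of the class, the class's rule gives that step's reaction energy at ωB97M-V/def2-TZVP as the one at B3LYP-D3(BJ)/def2-SVP plus 6.8 kcal/mol; 1.4 kcal/mol is the margin, as far as that span reaches from the median; the margin is on the shift between the two levels alone, not on how accurate either level is. For this step the rule yields -36.4 kcal/mol plus 6.8 kcal/mol, that is -29.6 kcal/mol; the value computed at ωB97M-V/def2-TZVP is -29.2 kcal/mol, 0.4 kcal/mol away, inside the margin; taken over unchanged, the value at B3LYP-D3(BJ)/def2-SVP would lie 7.2 kcal/mol from the one at ωB97M-V/def2-TZVP.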